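The forecaster's first thought on seeing this step went straight to the carbonyl carbon: `C[C:5]1=[CH:8][C@H:7](C)[C:6](=[O:1])[CH2:2]1>>C[C:5](/[CH:8]=[CH:7]/C)=[CH2:2].[C-:6]#[O+:1]`. The step drawn here, read from left to right, is a cheletropic loss of carbon monoxide from a cyclic ketone to a diene.

What can you read off the drawing? On the left you have a five-membered ring of C2, C5, C6, C7 and C8. O1 is double-bonded to C6, C5 and C7 each carry a methyl group, and C2 is a methylene. Two bonds must break, C7-C6 and C2-C6. On the right, C6 and O1 have left as carbon monoxide. C7-C8 rises to a double bond, C5-C2 rises to a double bond and C8-C5 drops to a single bond, and that gives you the diene.

Now follow the forecaster's reasoning. The forecaster thought that both ring bonds of the carbonyl carbon would break in one event. Which of them would stretch further? The forecaster reasoned that the methyl-bearing C7 would tolerate developing radical character better than the unsubstituted C2. It expected C7-C6 to be the more broken bond at the transition state, and it expected C2-C6 to stretch less.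

And the energy? The forecaster argued that two carbon-carbon single bonds would be lost while only the triple bond of carbon monoxide and one pi bond would be gained. The forecaster reasoned that this should cost a good deal of energy before the conjugation of the diene paid back. Where on the path should the saddle point lie? The forecaster pictured the two bonds well stretched and the diene not yet planar at that point. The forecaster concluded that the transition state would be central.

Now open the calculation, and take C7-C6 to begin with. The optimised structures have C7-C6 at 1.54 Å at the reactant end of the path and C7-C6 at 2.15 Å at the transition state. The forecast of 2.40 Å for C7-C6 came out 0.25 Å too long.

Turn to the other side of the carbonyl carbon, where you find C2-C6 at 1.53 Å at the reactant end of the path and C2-C6 at 2.10 Å at the transition state. The forecast of 2.15 Å for C2-C6 came out 0.05 Å too long, which counts as a hit. Put the two side by side: C7-C6 at the transition state, 2.15 Å, is longer than C2-C6, 2.10 Å.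

How far has the electronic change come? The charges are IAO charges and the bond orders are of Wiberg's kind, in the IAO basis, at B3LYP-D3(BJ)/def2-SVP. On the carbonyl carbon the calculation has a charge of 0.39 e on C6 at the reactant end of the path, then a charge of 0.20 e on C6 at the transition state. The two breaking bonds show a bond order of 0.38 for C7-C6 and a bond order of 0.42 for C2-C6. Around the chain of carbons you see a bond order of 1.40 for C7-C8, a bond order of 1.38 for C5-C2 and a bond order of 1.40 for C8-C5. The departing carbonyl has a bond order of 2.24 for C6-O1.

What does that come to as progress? C7-C6 has made 60% of its change in bond order, and C2-C6 has made 57% of its change in bond order. At the transition state, C7-C6 and C2-C6 are about equally far along. On average the two breaking bonds stand at 58% of their change in bond order at the transition state. The blind forecast that the transition state would be central holds: the transition state is central.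

That leaves the energy. What follows is electronic energy at ωB97M-V/def2-TZVP on geometries from B3LYP-D3(BJ)/def2-SVP in the gas phase wherever nothing else is named, with each barrier counted from the minimum at the reactant end of the path. For the whole step, the calculation gives a 24.6 kcal/mol reaction energy in electronic energy between the minima at the two ends of the path at ωB97M-V/def2-TZVP//B3LYP-D3(BJ)/def2-SVP in the gas phase. And how high is the climb? The computed climb is a barrier in electronic energy above the minimum at the reactant end of the path at ωB97M-V/def2-TZVP//B3LYP-D3(BJ)/def2-SVP in the gas phase that comes to 55.6 kcal/mol. The blind forecast of 46.0 kcal/mol for the barrier in electronic energy above the minimum at the reactant end of the path at ωB97M-V/def2-TZVP//B3LYP-D3(BJ)/def2-SVP in the gas phase came out 9.6 kcal/mol too low.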